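`C[CH:6]1C[C:5]1(C)[NH2:9].[O:7]=[CH2:2]`

Two bonds have to form, C6-C2 and O7-H9, and two have to break, C6-C5 and N9-H9. In the same step C5-N9 rises to a double bond and C2-O7 drops to a single bond.

What does this do to the molecules? The three-membered ring of `C[CH:6]1C[C:5]1(C)[NH2:9]` opens where C6-C5 breaks, and H9 passes from N9 to O7 of `[CH2:2]=[O:7]`. C5 keeps its methyl group and ends up doubly bonded to N9. C6 keeps its methyl group and now carries C2, with the hydroxyl oxygen O7 on it. The product is `[H]/N=C(/C)CC(C)CO`.

What holds the reacting atoms at the saddle point? C6, C2, O7, H9, N9 and C5 form a ring of six atoms there. This saddle point and the minima on both sides were optimised at B3LYP-D3(BJ)/def2-SVP. Every other level in what comes is a single point on these structures.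

How high is the barrier on these structures? What follows is electronic energy at B3LYP-D3(BJ)/def2-SVP in the gas phase wherever nothing else is named, with each barrier counted from the separated molecules. The calculation arrives at a barrier in electronic energy above the separated molecules at B3LYP-D3(BJ)/def2-SVP in the gas phase that comes to 19.9 kcal/mol.

What does the dispersion term contribute? At B3LYP-D3(BJ)/def2-SVP, in electronic energy, the D3(BJ) dispersion term lowers the barrier, counted from the separated molecules, by 6.5 kcal/mol.

What remains with that term removed? The computed result is a barrier in electronic energy above the separated molecules at B3LYP/def2-SVP//B3LYP-D3(BJ)/def2-SVP in the gas phase that comes to 26.4 kcal/mol.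

What of a level that differs in both functional and basis set? Here the saddle point stands at a barrier in electronic energy above the separated molecules at ωB97M-V/def2-TZVP//B3LYP-D3(BJ)/def2-SVP in the gas phase that comes to 28.2 kcal/mol.

How large is the shift against the geometry's own level? Set against B3LYP-D3(BJ)/def2-SVP, ωB97M-V/def2-TZVP//B3LYP-D3(BJ)/def2-SVP raises the barrier, counted from the separated molecules, by 8.3 kcal/mol, both in electronic energy in the gas phase.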